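Which bonds have to be made and broken in `COC(OC)/[N:9]=[C:3](\C)[O:5][C:6](C)=O>>COC(OC)[N:9]([C:3](C)=[O:5])[C:6](C)=O`?

The step drawn here, read from left to right, is a Mumm rearrangement.

One bond has to be made and one has to be broken: N9-C6 forms and O5-C6 breaks. Both of these bonds end at C6, the carbonyl carbon of an acetyl group. Let us go through the molecule on the left with care. It has no ring. N9 carries a dimethoxymethyl group, whose central carbon holds two methoxy groups and one hydrogen, and N9 is joined to C3 by a double bond. C3 carries a methyl group and O5. O5 has two neighbours, C3 and C6, and it is the link between them. C6 carries a methyl group of its own and a carbonyl oxygen that bears no label. N9 and C6 share no bond in this molecule. Two further bonds change their order: C3-O5 rises to a double bond, and C3-N9 drops to a single bond. The dimethoxymethyl group and the two methyl groups stand on the same atoms on both sides of the arrow.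

On the right, the new N9-C6 bond gives N9 three carbon neighbours, each held by a single bond: the central carbon of the dimethoxymethyl group, C3 and C6. O5 is now the carbonyl oxygen of C3, so N9 holds two acetyl groups.

Geometries from B3LYP-D3(BJ)/def2-SVP; on them electronic energies in the gas phase, barriers from the reactant at its lowest located minimum. At B3LYP-D3(BJ)/def2-SVP this step's barrier is 15.7 kcal/mol, at ωB97M-V/def2-TZVP 17.4 kcal/mol: a move by +1.7 kcal/mol. Among the 52 steps of its class computed alike the median move is +1.9 kcal/mol; between +0.8 kcal/mol and +2.8 kcal/mol lie eight of ten: this step lies inside that span. What to allow for on a next step of this class computed alike: 1.1 kcal/mol around the barrier at B3LYP-D3(BJ)/def2-SVP with the class's median added, as in eight of ten or more of these steps. On this step itself 15.7 kcal/mol with the median added gives 17.6 kcal/mol, 0.2 kcal/mol from the 17.4 kcal/mol at ωB97M-V/def2-TZVP: within that allowance; taken as it is, the barrier at B3LYP-D3(BJ)/def2-SVP misses that at ωB97M-V/def2-TZVP by 1.7 kcal/mol; this step is one of the 52 steps counted.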